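`[O:1]1[CH2:8][CH2:3][NH:2][CH2:5][C@H:6]1[C@:4](Cc1c(cccc1)-c1ccccc1)(O)c1ccccc1`

The ring carbon C6 carries a hydrogen and the carbinol carbon C4, and C4 in turn holds a hydroxyl group, a phenyl ring and a methylene arm ending in a biphenyl unit whose aryl link sits ortho to that methylene: `[O:1]1[CH2:8][CH2:3][NH:2][CH2:5][C@H:6]1[C@:4](Cc1c(cccc1)-c1ccccc1)(O)c1ccccc1`. The moving part is the ring C6-C5-N2-C3-C8-O1, in which O1 joins C6 and C8, N2 joins C3 and C5, and H2 is the only atom on N2 outside the ring. The motion is a morpholine ring leaving its chair. C4 on C6 is axial and H2 on N2 is equatorial in the starting chair. A chair stands at the start and a twist-boat at the end. Behind both geometries and energies stands a neural network potential named OrbMol v2.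

The forecaster treated the parent ring as a somewhat softer relative of a carbocycle of the same size, reasoning that O1, with no hydrogens and short bonds to C6 and C8, would cost a little less in eclipsing during the climb. The forecaster then weighed C4, a very bulky tertiary carbinol carbon whose syn-axial partners were only the axial hydrogen on C8 and the axial lone pair on N2, and judged the start strained, but only modestly. Twisting would carry C4 towards a pseudo-equatorial position and relieve that contact, which argued for an end lying lower than in the parent. The hydroxyl on C4 pulled the other way, for in the starting chair it could point at the lone pair on N2 or at O1 and form a hydrogen bond that stabilised the start. The nitrogen contact was likely to stretch during the twist, while the O1 contact could survive, and this partly cancelled the strain relief. The forecaster therefore let the barrier fall only slightly from the parent value, added some gearing cost from the crowded aryl groups at the transition state, and committed to a modest positive endpoint.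

The calculation now stands beside that reasoning. The potential aims to copy ωB97M-V/def2-TZVPD. The geometry comes first, read at the landmarks of the path. In the chair the ring's puckering amplitude is 0.57 Å, at the top of the barrier 0.62 Å, in the twist-boat 0.77 Å. The total of the bond angles around N2 goes from about 330° in the chair to 329° at the top of the barrier and to about 335° in the twist-boat. Energies are gas-phase electronic energy, counted from the starting form. The climb from the chair carries a 10.1 kcal/mol barrier. The path started from one starting conformer. The guess for the barrier, 9.5 kcal/mol, was 0.6 kcal/mol too low. The endpoint gives the second verdict. Counted from the start, the final form is 6.5 kcal/mol higher. The guess for the end minus the start, 5.0 kcal/mol, was 1.5 kcal/mol too low. The twist-boat sits behind a barrier of 3.6 kcal/mol for the way back. Whether this chair is the lower of the two was not computed. The inverted chair lies beyond this step and was not calculated.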